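How high is the barrier here? I turn to the drawing. `[Au+:3]<-1(<-[C:4](#[C:2]1C)c1c([NH2:5])ccc(c1)-c1cc(n(C)c1)C(=O)OC)<-[P:1](c1ccccc1-c1c(cccc1OC)OC)(C1CCCCC1)C1CCCCC1>>[Au:3]([C:4]1c2c(ccc(-c3cn(C)c(c3)C(=O)OC)c2)[NH2+:5][C:2]=1C)<-[P:1](C1CCCCC1)(c1ccccc1-c1c(cccc1OC)OC)C1CCCCC1`. Au3 sits side-on on the alkyne C4-C2. In the starting complex Au3 holds a dimethoxybiphenylyl dicyclohexylphosphine. A methyl group sits on C2. An aryl ring sits on C4. That ring carries the amino nitrogen N5 and a pyrrole with a methyl ester. What happens here is the attack of an ortho heteroatom on an aryl alkyne bound to gold. As the drawing has it, C2-N5 forms, and Au3-C2 breaks. The end holds a five-membered ring with N5, C2 and C4, and Au3 stays on C4. The neural network potential OrbMol v2 provided both geometries and energies. The whole is a singly charged cation, treated without a counterion.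

The forecaster was given the drawing, the kind of step, the method and a note on the starting form, but no number. The forecaster saw a strongly donating phosphine that only partly activated the alkyne and left a weakly electrophilic cation. The aryl ring favoured charge at C4 while the attack had to land on C2, and it judged that gold had to slip fully onto C4 at some cost in energy. It also took N5 for a weak nucleophile, with its lone pair conjugated with the ring, and saw the five-membered closure forcing a poor angle of approach. From these it settled on a middling barrier. It reasoned that the new carbon-nitrogen bond and the strong gold-vinyl bond promised a gain, and that an ammonium charge with no base to take a proton held that gain to a modest descent. Slipping came ahead of bond formation in its picture, and it placed the saddle point early to central, with Au3 already well away from C2.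

Now I read the result. OrbMol v2 imitates ωB97M-V/def2-TZVPD, and a small network trained at that level on like steps corrected the electronic energies. Energies first. Counting starts at the first minimum, in gas-phase electronic energy. The climb is an activation barrier of 17.9 kcal/mol. The barrier comes from one initial conformer. The guess of 14.0 kcal/mol for the barrier proved 3.9 kcal/mol too low. The end lies 1.7 kcal/mol below the start. The same top gives a barrier that comes to 19.6 kcal/mol for the way back. For the end minus the start the forecast stood at -6.0 kcal/mol, 4.3 kcal/mol too low. Zero-point energy is left out of the electronic energies.

Now the bonds. C2-N5 moves from 2.31 Å at the top to 1.52 Å at the finish. On C2-N5 at the saddle the forecaster gave 2.00 Å, which is 0.31 Å too short. At the top Au3-C2 comes to 2.75 Å; it is 2.31 Å at the outset and 3.09 Å at the finish. The guess of 2.80 Å for Au3-C2 in the transition state ended up 0.05 Å too long. At the outset Au3-C4 is 2.30 Å, at the top 2.11 Å, at the finish 2.07 Å. C4-C2 goes from 1.23 Å through 1.26 Å at the top to 1.33 Å. The angle Au3-C4-C2 reads 107° at the top, against 75° at the outset and 129° at the finish. The angle P1-Au3-C4 is 175° at the top and 177° at the finish. Au3-P1 is 2.31 Å at the outset, 2.31 Å at the top and 2.33 Å at the finish. Only this one step of the cycle was computed.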